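What the forecaster could see: the structures, the bonds that change, the level and the medium. What it could not see: any number from the calculation. The step as drawn is `C/[C:3]([CH3:4])=[CH:7]/[CH:9]=[CH:2]\C=C\c1ccccc1>>C[C:3](=[CH2:4])/[CH:7]=[CH:9]\[CH2:2]/C=C/c1ccccc1`. The step drawn here, read from left to right, is a [1,5]-sigmatropic hydrogen shift.

Reading the labels, H4 sits on C4, the methyl carbon attached to C3. The C3-C7 double bond and the C7-C9 single bond lead on to the C9-C2 double bond, and C2 carries the styryl group. The H4-C4 bond breaks and the H4-C2 bond forms. C4-C3 and C7-C9 each rise to a double bond, while C3-C7 and C9-C2 each drop to a single bond.

The forecaster pictured H4 moving within a cyclic array closed by the chain from C4 to C2. It thought of the reactant as one extended conjugated system running through to the phenyl ring. It expected saturation at C2 to cut that system into separate fragments, so the step should be mildly uphill. The forecaster assumed that the lowest reactant minimum would be an extended form. Rotation about C7-C9 to bring C4 and C2 close should then cost extra energy. The forecaster expected a barrier raised by both the lost conjugation and this rotation.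

The forecaster pictured a rather symmetric transition state with both partial bonds to H4 stretched. It reasoned that a mildly uphill step should make H4-C2 a bit shorter than H4-C4. It judged that difference too slight to call the structure late, so it concluded that the transition state was central.

For the energy, barriers are counted from the reactant at its lowest located minimum; unless something else is named they are given in electronic energy, in the gas phase, at ωB97X-D/def2-TZVP//B3LYP-D3(BJ)/def2-SVP. The calculation gives a barrier of 44.8 kcal/mol in electronic energy above the reactant at its lowest located minimum at ωB97X-D/def2-TZVP//B3LYP-D3(BJ)/def2-SVP in the gas phase. The blind forecast of 37.0 kcal/mol for the barrier in electronic energy above the reactant at its lowest located minimum at ωB97X-D/def2-TZVP//B3LYP-D3(BJ)/def2-SVP in the gas phase lies 7.8 kcal/mol under the calculated value.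

Now the geometry. The two ends of the path have an H4-C4 distance of 1.10 Å at the reactant end of the path and an H4-C2 distance of 1.11 Å at the product end of the path. The optimised saddle point has an H4-C2 distance of 1.45 Å at the transition state. The forecast of 1.40 Å for H4-C2 is 0.05 Å shorter than the calculated value and counts as a hit. For the bond to the methyl carbon, the same structure has an H4-C4 distance of 1.45 Å. The forecast of 1.46 Å for H4-C4 is 0.01 Å longer than the calculated value and counts as a hit.

How far have the bonds come? Here bond orders are Wiberg bond orders in the IAO basis and charges are IAO charges, at B3LYP-D3(BJ)/def2-SVP. The two bonds to H4 stand at an H4-C2 bond order of 0.45 at the transition state and an H4-C4 bond order of 0.45. Along the chain, the transition state has a C4-C3 bond order of 1.41 and a C7-C9 bond order of 1.56. The remaining two chain bonds stand at a C3-C7 bond order of 1.33 and a C9-C2 bond order of 1.26.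

Charges next, atom by atom. The migrating atom appears as H4 with a charge of 0.14 e at the reactant end of the path and H4 with a charge of 0.14 e at the transition state. The carbon it leaves shows C4 with a charge of -0.39 e at the reactant end of the path and C4 with a charge of -0.35 e at the transition state. The carbon it reaches shows C2 with a charge of -0.15 e at the reactant end of the path and C2 with a charge of -0.22 e at the transition state.

Back to the bond orders, now as progress. H4-C2 has made 48% of its change in bond order, and H4-C4 has made 53% of its change in bond order. The two forming and breaking bonds have made 51% of their change in bond order on average, with a synchronicity of 0.95 at the transition state. Along the path the bonds change in one stage, and along the path H4-C4 and H4-C2 change together. The blind forecast that the transition state would be central holds: the transition state is central.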